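`COC(=O)[CH:8]=[N+:9]=[N-:5].C[C:1](C)=[S:4]`

Start with what sits on the reacting atoms. In the diazo partner, C8 carries one hydrogen and a methyl ester group, and it is double bonded to N9. N9 bears the formal plus charge and is double bonded to N5, the end nitrogen, which bears the formal minus charge. In the other partner, C1 carries two methyl groups and is double bonded to S4, and S4 has no other substituent. Both partners are neutral overall. The reaction as drawn runs `COC(=O)[CH:8]=[N+:9]=[N-:5].C[C:1](C)=[S:4]>>COC(=O)[C@@H:8]1[N:9]=[N:5][C:1](C)(C)[S:4]1`.

The step drawn here, read from left to right, is a 1,3-dipolar cycloaddition of a diazo compound to a thiocarbonyl group.

Now read the two sides against each other. Two bonds form: C8-S4 and N5-C1. A ring of five atoms closes, made up of C8, N9, N5, C1 and S4. C8-N9 drops to a single bond, and S4-C1 drops to a single bond. The two nitrogens are drawn double bonded on both sides of the arrow, and the formal charges are gone from the drawn product. In the product, C1 holds S4, N5 and its two methyl groups, while C8 holds S4, N9, its hydrogen and its ester group.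

Two conventions come next. The level is B3LYP-D3(BJ)/def2-SVP in the gas phase and the energies are given in electronic energy, unless something else is named; a barrier is counted from the complex of the two partners. The bond orders are of Wiberg's kind, in the IAO basis. As for the overall course, the path runs in one stage.

Keep an eye on C8-S4 and N5-C1: 3% into the stretch of the path in which the bonds change, the electronic energy at B3LYP-D3(BJ)/def2-SVP in the gas phase stands at 5.8 kcal/mol above the complex of the two partners; C8-S4 is 2.83 Å long (bond order 0.06), N5-C1 is 2.61 Å long (0.06).

Where does the transition state lie? The transition state comes at 44% of the stretch of the path in which the bonds change. The shape there is s-cis: the carbonyl group on C8 has its oxygen on the same side of its bond to C8 as the double bond C8-N9.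

How far have the bond changes come there? Judged by how far the bond changes have come at the transition state, 35% on average (under 40% early, over 60% late), the transition state is early; the per cent of the stretch says where it lies on the way, which is another measure.

How high is the barrier? The calculation gives a barrier of 13.5 kcal/mol in electronic energy above the complex of the two partners at B3LYP-D3(BJ)/def2-SVP in the gas phase. Beside it stands a barrier of 15.5 kcal/mol in electronic energy above the complex of the two partners at ωB97M-V/def2-TZVP//B3LYP-D3(BJ)/def2-SVP in the gas phase.

Back to C8-S4 and N5-C1: 50% into the stretch of the path in which the bonds change, the electronic energy at B3LYP-D3(BJ)/def2-SVP in the gas phase stands at 13.1 kcal/mol above the complex of the two partners; C8-S4 is 2.39 Å long (bond order 0.42), N5-C1 is 2.08 Å long (0.43).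

At 50% of that stretch the path is not yet at its end: the energy there lies 29.0 kcal/mol above the minimum at the product end of the path. The step has a reaction energy in electronic energy between the minima at the two ends of the path at B3LYP-D3(BJ)/def2-SVP in the gas phase that comes to -15.9 kcal/mol.

Do C8-S4 and N5-C1 change together, or one after the other? Along the path C8-S4 and N5-C1 change together. On the same geometries the more reliable ωB97M-V/def2-TZVP gives this step a reaction energy of -23.1 kcal/mol.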